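The bonds to be made in `CO[c:4]1o[cH:3][cH:8][cH:5]1.NC(=O)[CH:1]=[CH2:2]>>CO[C@@:4]12O[C@@H:3]([CH:8]=[CH:5]1)[C@H:1](C(N)=O)[CH2:2]2` are C4-C2 and C3-C1, and every atom of both reactants stays in the product. As drawn, from left to right, this step is a Diels-Alder reaction.

One reactant, `CO[c:4]1o[cH:3][cH:8][cH:5]1`, is a furan, a ring of five atoms: the ring oxygen joins C4 and C3, and C5 and C8 complete the ring. C4 carries a methoxy group, while C3, C8 and C5 each carry one hydrogen. As drawn, the ring has its double bonds at C4-C5 and C8-C3, with the single bond C5-C8 between them. The other reactant, `NC(=O)[CH:1]=[CH2:2]`, is acrylamide: C1 carries the carboxamide group and one hydrogen, C2 is a methylene end, and C2-C1 is the double bond.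

The two ring carbons that react are the ones attached to the ring oxygen. C4, with its methoxy group, is joined to the methylene end C2, and C3, with its hydrogen, is joined to C1, the carbon with the carboxamide group. In the same step, C4-C5 drops to a single bond, C8-C3 drops to a single bond, C2-C1 drops to a single bond, and C5-C8 rises to a double bond. At the saddle point the reacting atoms form a ring of six atoms, and the transition state is exo, with the amide carbonyl group s-cis to the C2-C1 double bond.

New in `CO[C@:4]12[CH:5]=[CH:8][C@H:3](O1)[C@H:1](C(N)=O)[CH2:2]2` is a six-membered carbon ring through C4, C5, C8, C3, C1 and C2, with its one double bond at C5-C8 and the oxygen now a bridge between C4 and C3. C4 now bears the methoxy group, the bridging oxygen, C5 and C2.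

Barriers from the separated molecules, in electronic energy, in the gas phase, on geometries optimised at B3LYP-D3(BJ)/def2-SVP. Between B3LYP/def2-SVP and B3LYP-D3(BJ)/def2-SVP this step's barrier moves by -9.0 kcal/mol: from 23.0 kcal/mol to 14.0 kcal/mol. Among the 3,831 steps of its class computed alike the median move is -10.5 kcal/mol; between -12.3 kcal/mol and -9.0 kcal/mol lie eight of ten: this step lies at the upper edge of that span. For a next step of this class computed alike: add the class's median to the barrier at B3LYP/def2-SVP and allow for 1.8 kcal/mol: so near the sum came to the barrier at B3LYP-D3(BJ)/def2-SVP in eight of ten or more of these steps. On this step itself 23.0 kcal/mol with the median added gives 12.5 kcal/mol, 1.5 kcal/mol from the 14.0 kcal/mol at B3LYP-D3(BJ)/def2-SVP: within that allowance.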